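In the six-membered ring of `CCC(=O)[C:6]1=[CH:8][C@@H:4](C)[N:9]=[N:3][CH2:5]1`, N3 and N9 are joined by a double bond. N9 is bonded to C4, a stereocentre that carries a methyl group and one hydrogen, and N3 is bonded to C5, a methylene carbon. C5 is attached to C6, which carries a propanoyl group and is doubly bonded to C8, and C8, with its one hydrogen, closes the ring to C4. The step as drawn is `CCC(=O)[C:6]1=[CH:8][C@@H:4](C)[N:9]=[N:3][CH2:5]1>>CCC(=O)[C:6](/[CH:8]=[CH:4]/C)=[CH2:5].[N:9]#[N:3]`. As drawn, from left to right, this step is a retro-Diels-Alder loss of dinitrogen from a 3,6-dihydropyridazine to a diene. Two bonds break, C4-N9 and C5-N3, and the two nitrogen atoms end up in `[N:9]#[N:3]`, where N3-N9 rises to a triple bond. Within the carbon framework, C8-C6 drops to a single bond, while C4-C8 and C6-C5 each rise to a double bond. The product `[CH2:5]=[C:6](/[CH:8]=[CH:4]/C)C(=O)CC` is an open-chain diene in which C5 is a terminal methylene carbon and C4 bears its methyl group on a double bond drawn E. The two barriers told here count from the reactant at its lowest located minimum; in this class one molecule passes through the saddle point; all at B3LYP-D3(BJ)/def2-SVP in the gas phase, the geometries and harmonic frequencies too. No vibration is ever at rest; what all of them keep at absolute zero is the zero-point energy, and its change enters the barrier. This step's barrier is 7.9 kcal/mol in electronic energy and 6.0 kcal/mol with zero-point energy: a correction of -1.9 kcal/mol. 337 steps of the class are counted: their median correction is -1.8 kcal/mol, and four of five run from -2.0 kcal/mol to -1.6 kcal/mol; this step's correction lies inside that range. Taking 1.8 kcal/mol off the electronic barrier of each of these steps gave the one with zero-point energy to within 0.2 kcal/mol in at least four cases in five: the margin to keep. Here: 7.9 kcal/mol less 1.8 kcal/mol leaves 6.1 kcal/mol, against 6.0 kcal/mol computed: 0.1 kcal/mol apart, inside the margin.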